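The bonds to be made and broken are named by the atom labels of the reaction `c1ccc([C:8]#[N+:9][CH2-:4])cc1.[CH2:1]=[O:2]>>c1ccc([C:8]2=[N:9][CH2:4][O:2][CH2:1]2)cc1`. The step drawn here, read from left to right, is a 1,3-dipolar cycloaddition of a nitrile ylide to a carbonyl group. The nitrile ylide `[CH2-:4][N+:9]#[C:8]c1ccccc1` is a chain of three heavy atoms, C8, N9 and C4, with a phenyl group on C8. C8 is triple-bonded to N9, which carries a formal positive charge, and C4 is a methylene carbon with a formal negative charge. The partner `[CH2:1]=[O:2]` is formaldehyde, with C1 double-bonded to O2 and two hydrogens on C1. The product `c1ccc([C:8]2=[N:9][CH2:4][O:2][CH2:1]2)cc1` is a five-membered ring of three carbons, one nitrogen and one oxygen, with a phenyl group on one ring carbon. New on the product side are C8-C1, which joins the phenyl-bearing carbon of the ylide to the carbonyl carbon, and C4-O2, which joins the methylene end of the ylide to the carbonyl oxygen. C1-O2 drops to a single bond, and the carbon-nitrogen triple bond of the ylide becomes a double bond; no pair of bonded atoms is parted. In the ring, C8 carries the phenyl group and is double-bonded to N9, C1 is a methylene carbon between C8 and O2, and C4 is a methylene carbon between N9 and O2. The product carries no formal charges. One set of geometries, optimised at B3LYP-D3(BJ)/def2-SVP, serves both levels; the comparison is of electronic energies in the gas phase; a reaction energy is the difference between the separate, relaxed molecules of the two sides. This step's reaction energy reads -66.8 kcal/mol at M06-2X/def2-TZVP and -67.6 kcal/mol at ωB97M-V/def2-TZVP; the shift is -0.8 kcal/mol. Over 51 counted steps of this class, the median shift is -1.4 kcal/mol and eight of ten fall between -1.8 kcal/mol and -1.0 kcal/mol; this step, one of those counted, lies over that span. With a further step of this class in hand, the estimate of the reaction energy at ωB97M-V/def2-TZVP is the value at M06-2X/def2-TZVP less 1.4 kcal/mol, usually to within 0.4 kcal/mol, as far as that span reaches from the median; it is the shift's spread that the margin measures: how near either level comes to the true value is another matter. On this step: -66.8 kcal/mol less 1.4 kcal/mol gives -68.2 kcal/mol, where ωB97M-V/def2-TZVP gives -67.6 kcal/mol, a gap of 0.6 kcal/mol, outside the margin.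

How often such an estimate holds was counted on some computed cases of the class; for further cases it may hold less often.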